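For the reaction `C1CC1[N+:9](=[CH2:6])[O-:7].COC(=O)[C:1]#[N:3]>>COC(=O)[C:1]1=[N:3][CH2:6][N:9](C2CC2)[O:7]1`, which bonds change between which labelled atoms, and how high is the barrier of this step?

In `[CH2:6]=[N+:9]([O-:7])C1CC1` the nitrogen N9 carries a cyclopropyl group, a three-membered carbon ring joined through one of its carbons, and a formal positive charge. N9 is double-bonded to C6, a methylene end with two hydrogens, and single-bonded to O7, which bears a formal negative charge. In `COC(=O)[C:1]#[N:3]` the cyano group is joined through C1 to the carbonyl carbon of a methyl ester. C1 thus bears the ester group and a triple bond to N3, and N3 is the terminal atom of the cyano group. As drawn, from left to right, this step is a 1,3-dipolar cycloaddition of a nitrone to a nitrile.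

The nitrone contributes three reacting atoms, C6, N9 and O7, and the nitrile contributes two, C1 and N3. Two bonds form: C6-N3 joins the methylene end to the nitrile nitrogen, and O7-C1 joins the oxygen to the carbon that bears the ester group. C6-N9 drops to a single bond. N3-C1 drops from the triple bond drawn in the nitrile to a double bond. At the saddle point the reacting atoms form a ring of five atoms.

In `COC(=O)[C:1]1=[N:3][CH2:6][N:9](C2CC2)[O:7]1` the new ring runs through C1, N3, C6, N9 and O7, and the formal charges on N9 and O7 are gone. C1 now bears the ester group, O7 and its double bond to N3. N9 bears the cyclopropyl group, O7 and C6. C6 now stands as a methylene link between N3 and N9.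

Electronic energies in the gas phase, barriers from the separated molecules; both levels on geometries from B3LYP-D3(BJ)/def2-SVP. This step's barrier is 6.1 kcal/mol at B3LYP-D3(BJ)/def2-SVP and 10.3 kcal/mol at B3LYP-D3(BJ)/def2-TZVP: it moves by +4.2 kcal/mol. That move has a median of +4.9 kcal/mol in its class (49 steps computed alike) and runs from +4.1 kcal/mol to +5.5 kcal/mol in eight of ten: this step lies inside that span. Add the class's median to a barrier at B3LYP-D3(BJ)/def2-SVP: in eight of ten or more of these steps the sum lay within 0.8 kcal/mol of the barrier at B3LYP-D3(BJ)/def2-TZVP; on a next step of the class allow for as much. This step's own sum, 11.0 kcal/mol, misses its barrier at B3LYP-D3(BJ)/def2-TZVP by 0.7 kcal/mol: within the allowance; without the median added the miss is 4.2 kcal/mol; this step is itself among the 49 steps counted.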